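On seeing `CC1=CC[CH2:5][C@H:7]1[OH:4]` next to `C/C(=C/C[CH3:5])[CH:7]=[O:4]`, the forecaster thought of a ring opening in which the hydroxyl hydrogen has to be handed to a saturated ring carbon. The drawn structures show what must change. O4-H4 breaks, C5-H4 forms, C5-C7 breaks and the five-membered ring is gone. The carbon-oxygen bond at C7 is drawn single in the reactant and double in the product, where it belongs to an aldehyde group. The ring double bond with its methyl group is drawn unchanged on both sides. The reacting atoms O4, C7, C5 and H4 make up a ring of four atoms.

The forecaster reasoned that the ring double bond would take no part, so that no wider cyclic arrangement would be open to the electrons. It argued that a four-centre hydrogen transfer with carbon-carbon cleavage would be poorly set up geometrically and would ask for a great deal of bond reorganisation at once. A barrier well above that of steps with a wider cyclic arrangement was therefore expected. The forecaster held that some features should soften it. It thought that the breaking bond would be allylic, that the new carbonyl group would be conjugated with the double bond, and that opening the ring should give a little relief. The forecaster judged that the alkyl terminus at C5 would give the cleavage no special help. It also reasoned that a shift to a primary carbon would be unfavourable. For the geometry, the forecaster pictured C5-C7 as stretched yet still present, and it expected C5-H4 to be roughly in the middle of its formation. The forecaster concluded that the saddle point should be central, because it thought cleavage and hydrogen transfer would each stand at about the middle of their change.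

Now the calculated geometry. The reactant has O4-H4 at 0.96 Å in the reactant as the data set optimised it and C5-C7 at 1.54 Å. The calculation gives 1.36 Å for C5-H4 and 1.37 Å for O4-H4 and 1.91 Å for C5-C7 at the transition state. In the open-chain aldehyde it gives C5-H4 at 1.09 Å in the product as the data set optimised it. The saddle point has a single imaginary frequency of 1963i cm-1.

Lengths alone leave open how much bonding each contact holds. For that question, the bond orders are of Wiberg's kind, in the IAO basis and the charges are IAO charges, at B3LYP-D3(BJ)/def2-SVP on the data set's geometries. The calculation gives a C5-H4 bond order of 0.28 at the transition state and an O4-H4 bond order of 0.21. For the ring bond, the bond order of C5-C7 at the transition state, 0.47, is larger than that of O4-H4, 0.21. The carbonyl in the making shows a C7-O4 bond order of 1.14 at the transition state. On how far each has come: C5-H4 has made 29% of its change in bond order, and O4-H4 has made 76% of its change in bond order. For the ring bond, C5-C7 has made 53% of its change in bond order. Over the whole set, on average the three forming and breaking bonds stand at 53% of their change in bond order. The calculation also gives a synchronicity of 0.78 at the transition state. Two comparisons with the new bond to hydrogen are available: O4-H4 is further along than C5-H4 at the transition state, and at the transition state, C5-C7 is further along than C5-H4.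

The charges describe the hydrogen held between oxygen and carbon. The calculation gives H4 with a charge of 0.33 e in the reactant as the data set optimised it and H4 with a charge of 0.38 e at the transition state. At the saddle point it also gives O4 with a charge of -0.66 e and C5 with a charge of -0.40 e.

What remains is the height of the step. For the energies, what follows is electronic energy at ωB97X-D3/def2-TZVP in the gas phase wherever nothing else is named, with each barrier counted from the reactant as the data set optimised it. The energies at ωB97X-D3/def2-TZVP are those of the data set of Grambow, Pattanaik and Green; the set checked that the motion of the imaginary mode fits the bonds that change and reports no path followed down from the saddle point; bond orders, charges and any energy named at B3LYP-D3(BJ)/def2-SVP are ours, on the data set's geometries. The calculation gives a barrier of 85.2 kcal/mol in electronic energy at ωB97X-D3/def2-TZVP in the gas phase (above the reactant as the data set optimised it). Between ring alcohol and open aldehyde it gives a reaction energy of 8.7 kcal/mol in electronic energy at ωB97X-D3/def2-TZVP in the gas phase (between the two sides as the data set optimised them). The way back, closing the ring again, has a 76.5 kcal/mol reverse barrier in electronic energy at ωB97X-D3/def2-TZVP in the gas phase (above the product as the data set optimised it).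

That leaves the guesses, one by one. On the height: the blind forecast of 72.0 kcal/mol for the barrier in electronic energy at ωB97X-D3/def2-TZVP in the gas phase (above the reactant as the data set optimised it) came out 13.2 kcal/mol too low. On the new bond to hydrogen: the blind forecast of 1.45 Å for C5-H4 at the transition state came out 0.09 Å too long, which counts as a hit. On the ring bond: the forecast of 2.15 Å for C5-C7 came out 0.24 Å too long. On the look of the saddle point: the blind forecast that the transition state would be central holds: the saddle point is central.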